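`CCC[C:4](CCC)=[C:2]=O.[CH:1]#[CH:7]`

Two propyl groups sit on C4 of the ketene `CCC[C:4](CCC)=[C:2]=O`, and C4 is doubly bonded to C2, the central carbon of the cumulated chain, whose other double bond goes to oxygen. C2 bears no hydrogen and no alkyl group. In the alkyne `[CH:1]#[CH:7]`, C1 and C7 each carry one hydrogen and are joined by a triple bond; the two ends are alike as drawn. The step as drawn is `CCC[C:4](CCC)=[C:2]=O.[CH:1]#[CH:7]>>CCC[C:4]1(CCC)[C:2](=O)[CH:1]=[CH:7]1`. The step drawn here, read from left to right, is a [2+2] cycloaddition of a ketene with an alkyne to a cyclobutenone. Two new bonds join the two molecules: C4-C7 forms between the substituted ketene carbon and one alkyne carbon, and C2-C1 forms between the central ketene carbon and the other. C4-C2 drops to a single bond. C1-C7, a triple bond in the alkyne, is a double bond in the product `CCC[C:4]1(CCC)[CH:7]=[CH:1][C:2]1=O`. That product contains a four-membered ring running C4, C2, C1, C7, with C2 as its carbonyl carbon, flanked by C4 and C1, and with C7 bonded to C4. All barriers rest on electronic energies from B3LYP-D3(BJ)/def2-SVP; nothing was optimised in a solvent model: the gas-phase geometries are kept, and the energy in such a model is computed on them as they are; each barrier stands above the separated molecules. For this step a barrier of 25.9 kcal/mol in the gas phase stands beside one of 23.9 kcal/mol in a conductor-like polarizable continuum model of acetonitrile: the change of medium shifts the barrier by -2.0 kcal/mol. Looking at all 99 counted steps of this class, the median shift of the barrier is -1.7 kcal/mol; eight of ten lie between -3.1 kcal/mol and -0.4 kcal/mol; this step is one of the counted; it lies within that span. Turning to a further step of this class, take 1.7 kcal/mol off its barrier in the gas phase to estimate the one in the conductor-like model of acetonitrile, plus or minus 1.4 kcal/mol, the span's greatest distance from the median; the margin is as wide as the shift scatters in the class and says nothing of a model's accuracy; at 1.4 kcal/mol the margin is over half of the median's 1.7 kcal/mol: the rule says which way the barrier shifts rather than how far. Worked through for this step, 25.9 kcal/mol less 1.7 kcal/mol equals 24.2 kcal/mol; in the conductor-like model of acetonitrile the calculation finds 23.9 kcal/mol, and that leaves 0.3 kcal/mol, inside the margin; had nothing been taken off, 2.0 kcal/mol would lie between the two.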